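`C[CH:5]=O.CC(C)(N)[CH:9]=[CH2:8]`

Start with the ring: at the saddle point the reacting atoms C5, H5, C9 and C8 form a ring of four, in the step `C[CH:5]=O.CC(C)(N)[CH:9]=[CH2:8]>>CC(C)(N)[CH2:9][CH2:8][C:5](C)=O`. Reading the drawing, `C[CH:5]=O` carries H5 on its carbonyl carbon C5. In `[CH2:8]=[CH:9]C(C)(C)N` the double bond is C9-C8, with C8 as the methylene end and C9 attached to the carbon that bears the amino group and two methyl groups. On the right, `C[C:5](=O)[CH2:8][CH2:9]C(C)(C)N` is a ketone: C5 keeps its oxygen and its methyl group and now holds C8, and the former H5 is on C9. So C5-H5 breaks, C9-H5 forms, C8-C5 forms, and C9-C8 drops to a single bond, all in the same step.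

The saddle point and the minima on both sides were optimised at B3LYP-D3(BJ)/def2-SVP; every other level here is a single point on those geometries. Open for me: how high is this saddle point above the two separated molecules? What does the dispersion term contribute? How far does the number differ at the other levels?

For the numbers, what follows is electronic energy at B3LYP-D3(BJ)/def2-SVP in the gas phase wherever nothing else is named, with each barrier counted from the separated molecules. With those optimised geometries the step has a barrier of 44.1 kcal/mol in electronic energy above the separated molecules at B3LYP-D3(BJ)/def2-SVP in the gas phase. Strip the dispersion term off, keep the basis set, and on the same geometries the step has a barrier of 50.2 kcal/mol in electronic energy above the separated molecules at B3LYP/def2-SVP//B3LYP-D3(BJ)/def2-SVP in the gas phase. At B3LYP-D3(BJ)/def2-SVP, in electronic energy, the D3(BJ) dispersion term lowers the barrier, counted from the separated molecules, by 6.1 kcal/mol.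

Two levels remain, and they share a basis set that differs from the one used for the geometries. On the same geometries, one of them gives a barrier of 47.0 kcal/mol in electronic energy above the separated molecules at M06-2X/def2-TZVP//B3LYP-D3(BJ)/def2-SVP in the gas phase. Set against B3LYP-D3(BJ)/def2-SVP, M06-2X/def2-TZVP//B3LYP-D3(BJ)/def2-SVP raises the barrier, counted from the separated molecules, by 2.9 kcal/mol, both in electronic energy in the gas phase. The other, again on those geometries, gives a barrier of 47.4 kcal/mol in electronic energy above the separated molecules at ωB97M-V/def2-TZVP//B3LYP-D3(BJ)/def2-SVP in the gas phase. Set against B3LYP-D3(BJ)/def2-SVP, ωB97M-V/def2-TZVP//B3LYP-D3(BJ)/def2-SVP raises the barrier, counted from the separated molecules, by 3.3 kcal/mol, both in electronic energy in the gas phase.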